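`C1COC([C:8](C2OCCO2)=[O+:2][O-:6])O1.[OH2:1]`

Two dioxolane rings sit on C8, the reacting carbon of this step: `C1COC([C:8](C2OCCO2)=[O+:2][O-:6])O1.[OH2:1]>>C1COC([C:8](C2OCCO2)([O:2][OH:6])[OH:1])O1`.

As drawn, from left to right, this step is an addition of the O-H bond of a single water or alcohol molecule across a carbonyl oxide, computed in the gas phase.

Two molecules stand on the left. One is the carbonyl oxide: C8 is double-bonded to O2, O2 bears a formal positive charge, and O6, bonded to O2, bears a formal negative charge. The other is water, with O1 holding H1. Each dioxolane ring has five atoms, two of them oxygen, and is attached through the carbon between those two oxygens. One neutral molecule stands on the right, a hydroperoxide and an alcohol at the same carbon: C8 carries a hydroxyl group through O1 and a hydroperoxy group through O2, with O6 at the end of that group bearing H1. Two bonds are new on the product side, C8-O1 and O6-H1. One bond is gone, O1-H1. C8-O2 drops to a single bond. The formal charges on O2 and O6 are absent from the product as drawn. C8 has three bonded neighbours on the left and four on the right. With two identical rings on it, C8 is no stereocentre in the product.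

Each reaction energy is the difference between the separate, relaxed molecules of the two sides: what the product side has, less what the reactant side has; energies, geometries and harmonic frequencies alike come from B3LYP-D3(BJ)/def2-SVP, gas phase; throughout this class two molecules become one; each species counts as an ideal gas at 1 atm, 298.15 K. In electronic energy the reaction energy is -56.8 kcal/mol, in free energy -40.9 kcal/mol: this step's correction comes to +15.9 kcal/mol. The entropy term alone comes to +12.5 kcal/mol: the product is one molecule where two moved and turned freely, and that motion is now vibration; zero-point energy and thermal enthalpy make up the other +3.4 kcal/mol of the correction. Over 22,021 computed steps of every class in which two molecules become one (up to 28 non-hydrogen atoms), +18.1 kcal/mol is the median correction, and from +16.1 kcal/mol to +19.7 kcal/mol lie four in five; so a step of no known class is estimated by its electronic reaction energy plus 18.1 kcal/mol, with 2.0 kcal/mol as the margin. That count is mostly of cycloadditions, though, and a whole class of any kind can lie outside its margin, often at about 15 kcal/mol. In this one class 95 steps are counted: median correction +15.4 kcal/mol, four fifths of them between +13.6 kcal/mol and +16.6 kcal/mol; the step told here stands inside that range. To estimate the reaction energy in free energy of a further step of this class, add 15.4 kcal/mol to its electronic reaction energy and allow 1.8 kcal/mol (how far that range reaches from its median); such a margin covers the correction alone and says nothing of how accurate either reaction energy is. This step by the coarser rule: -38.7 kcal/mol, against -40.9 kcal/mol from the calculation, a gap of 2.2 kcal/mol, outside that rule's margin of 2.0 kcal/mol. With the class known, -56.8 kcal/mol plus 15.4 kcal/mol comes to -41.4 kcal/mol, which leaves 0.5 kcal/mol to the computed -40.9 kcal/mol, inside the class's margin of 1.8 kcal/mol; of the two the class's rule lands nearer.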